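Bonds to make and break in `CCOC(=O)/[C:6]([CH3:3])=[CH:4]/[CH:7]=[O:5]>>CCOC(=O)[C:6](=[CH2:3])/[CH:4]=[CH:7]\[OH:5]`: H3-O5 has to form, H3-C3 has to break. As drawn, from left to right, this step is a [1,5] sigmatropic shift of hydrogen from a methyl group, cis to the carbonyl group, to the oxygen of an enone or enal, giving a dienol.

The reactant is an open chain with an ethyl ester group at one end and an aldehyde at the other. C6 bears the ester group and the methyl carbon C3, and it is double-bonded to C4. C4 carries one hydrogen and is singly bonded to C7, the aldehyde carbon, which is double-bonded to O5. H3 is one of the three hydrogens on C3. The chain linking the two ends of the shift runs C3, C6, C4, C7, O5, and H3 is bonded to C3 on the left of the arrow and to O5 on the right.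

On the product side, C3-C6 rises to a double bond, which leaves C3 as a terminal methylene carbon with two hydrogens. C6-C4 drops to a single bond. C4-C7 rises to a double bond, drawn with C6 and O5 cis across it. C7-O5 drops to a single bond, and O5 now bears the former H3 as a hydroxyl group.

In this class one molecule passes through the saddle point; its barriers here are measured from the reactant at its lowest located minimum, at B3LYP-D3(BJ)/def2-SVP, on that level's own geometries and harmonic frequencies, the gas ideal at 1 atm, 298.15 K. To the electronic barrier are added the changes in zero-point energy and thermal enthalpy and the entropy term, which is minus the temperature times the change in entropy. This step shows 28.5 kcal/mol as electronic barrier and 26.8 kcal/mol in free energy, hence a correction of -1.7 kcal/mol. The median of the corrections over 225 counted steps of this class is -1.6 kcal/mol; between -2.0 kcal/mol and -1.2 kcal/mol lie four of five; the step told here lies inside that range. Taking 1.6 kcal/mol off the electronic barrier of each of these steps gave the one in free energy to within 0.4 kcal/mol in at least four cases in five: the margin to keep. For this step the median correction gives 26.9 kcal/mol, the computed barrier 26.8 kcal/mol: a gap of 0.1 kcal/mol, inside the margin.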